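`C1CC1[CH2:5][OH:3].C[C:8](C(F)(F)F)=[O:7]`

The carbon C5 bears a three-membered ring, the oxygen O3 and the hydrogen H5, and H3 sits on O3. The carbonyl carbon C8 bears a methyl group and a trifluoromethyl group, with O7 as its oxygen. The step is drawn as `C1CC1[CH2:5][OH:3].C[C:8](C(F)(F)F)=[O:7]>>C1CC1[CH:5]=[O:3].C[C@H:8](C(F)(F)F)[OH:7]`.

The step drawn here, read from left to right, is an uncatalysed transfer of two hydrogens from an alcohol to a carbonyl group.

Which bonds change? Read from the drawing, C5-H5 and O3-H3 break, while H5-C8 and H3-O7 form. C5-O3 rises to a double bond and C8-O7 drops to a single bond.

What should the structures imply for the barrier? The forecaster reasoned that the two hydrogens would have to move at once with no metal or acid to organise them. It reasoned that the trifluoromethyl group should drain density from C8 and make that carbon a willing acceptor for H5. The forecaster thought that the same group would make O7 a poorer base and that this would partly offset the gain. The three-membered ring was expected to release some density and ease the departure of H5. The forecaster judged these effects together to arrive at one estimate of the barrier.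

Which way should the energy balance go? The forecaster argued that turning a primary alcohol into an aldehyde while a ketone becomes a secondary alcohol would normally cost energy. It reasoned that an aldehyde would be less stabilised than a ketone. The forecaster thought that the trifluoromethyl group would destabilise this ketone and make its reduction unusually rewarding. The three-membered ring was expected to lend the new aldehyde some conjugative stabilisation. The forecaster concluded that the balance would tip to the downhill side.

How high is the barrier? To fix the terms, unless something else is named, an energy here is an electronic energy at ωB97M-V/def2-TZVP on geometries from B3LYP-D3(BJ)/def2-SVP in the gas phase, and a barrier is counted from the separated molecules. The calculation arrives at a barrier in electronic energy above the separated molecules at ωB97M-V/def2-TZVP//B3LYP-D3(BJ)/def2-SVP in the gas phase that comes to 25.5 kcal/mol. The blind forecast of 33.0 kcal/mol for the barrier in electronic energy above the separated molecules at ωB97M-V/def2-TZVP//B3LYP-D3(BJ)/def2-SVP in the gas phase was 7.5 kcal/mol too high.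

From where is the climb counted? The two partners also form a complex, and that gives a second zero. Counted that way, the calculation shows a barrier in electronic energy above the complex of the two partners at ωB97M-V/def2-TZVP//B3LYP-D3(BJ)/def2-SVP in the gas phase that comes to 30.2 kcal/mol. How far apart do the two zeros lie? Counted from the complex of the two partners the barrier in electronic energy at B3LYP-D3(BJ)/def2-SVP in the gas phase is 8.6 kcal/mol higher than counted from the separated molecules. One caution: in a basis of this size each partner borrows the other's basis functions once the two are close, which lowers the complex and the transition state by a few kcal/mol against the separated molecules (basis-set superposition).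

What do other levels give on the same geometries? On the geometries optimised at B3LYP-D3(BJ)/def2-SVP, the saddle point's and those of the minima on both sides, the barrier in electronic energy above the separated molecules in the gas phase comes to 15.7 kcal/mol at B3LYP-D3(BJ)/def2-SVP, 18.4 kcal/mol at B3LYP-D3(BJ)/6-31G(d), 24.1 kcal/mol at M06-2X/6-311+G(d,p), 22.0 kcal/mol at M06-2X/6-31G(d) and 25.5 kcal/mol at ωB97M-V/def2-TZVP. Against the geometry's own level, going from B3LYP-D3(BJ)/def2-SVP to B3LYP-D3(BJ)/6-31G(d)//B3LYP-D3(BJ)/def2-SVP, in electronic energy in the gas phase, raises the barrier, counted from the separated molecules, by 2.7 kcal/mol. The remaining functional gives two comparisons of its own. Going from B3LYP-D3(BJ)/def2-SVP to M06-2X/6-31G(d)//B3LYP-D3(BJ)/def2-SVP, in electronic energy in the gas phase, raises the barrier, counted from the separated molecules, by 6.3 kcal/mol, and going from B3LYP-D3(BJ)/def2-SVP to M06-2X/6-311+G(d,p)//B3LYP-D3(BJ)/def2-SVP, in electronic energy in the gas phase, raises the barrier, counted from the separated molecules, by 8.4 kcal/mol.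

The continuum models come next. Going from the gas phase to a conductor-like polarizable continuum model of acetonitrile at B3LYP-D3(BJ)/def2-SVP, in electronic energy, raises the barrier, counted from the separated molecules, by 1.7 kcal/mol, and going from the gas phase to the SMD (solvation model based on density) continuum model of acetonitrile at B3LYP-D3(BJ)/def2-SVP, in electronic energy, raises the barrier, counted from the separated molecules, by 1.1 kcal/mol. The remaining model gives a result of its own: going from the gas phase to the SMD (solvation model based on density) continuum model of toluene at B3LYP-D3(BJ)/def2-SVP, in electronic energy, moves the barrier, counted from the separated molecules, by 0.9 kcal/mol, which counts as about the same.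

Where does the step lead? The path closes with a reaction energy in electronic energy between the minima at the two ends of the path at B3LYP-D3(BJ)/def2-SVP in the gas phase that comes to -13.9 kcal/mol. Its ends also show a reaction energy in electronic energy between the minima at the two ends of the path at ωB97M-V/def2-TZVP//B3LYP-D3(BJ)/def2-SVP in the gas phase that comes to -12.6 kcal/mol. The molecules apart show a reaction energy in electronic energy between the separate, relaxed molecules of the two sides at ωB97M-V/def2-TZVP//B3LYP-D3(BJ)/def2-SVP in the gas phase that comes to -7.9 kcal/mol. The blind forecast of -4.0 kcal/mol for the reaction energy in electronic energy between the separate, relaxed molecules of the two sides at ωB97M-V/def2-TZVP//B3LYP-D3(BJ)/def2-SVP in the gas phase was 3.9 kcal/mol too high.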